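`N#CC[C:5]1=[CH:7][C@@H:9](c2ccccc2)[N:1]=[N:8][CH2:6]1>>N#CC[C:5](/[CH:7]=[CH:9]/c1ccccc1)=[CH2:6].[N:1]#[N:8]`

`CCC(=O)[C:5]1=[CH:7][C@@H:9](c2ccccc2)[N:1]=[N:8][CH2:6]1>>CCC(=O)[C:5](/[CH:7]=[CH:9]/c1ccccc1)=[CH2:6].[N:1]#[N:8]`

As drawn, from left to right, either reaction is a retro-Diels-Alder loss of dinitrogen from a 3,6-dihydropyridazine to a diene.

The single change between the two structures is the group on C5: a cyanomethyl group in the cyanomethyl member, a propanoyl group in the propanoyl member. In the cyanomethyl member, C5 carries a methylene that bears a cyano group. In the propanoyl member, C5 is bonded directly to a carbonyl carbon that bears an ethyl group. Each reactant is a six-membered ring with two adjacent nitrogens. Going round it, C5 is double-bonded to C7, and C7 is joined to C9. C9 carries a phenyl group and one hydrogen, and it is bonded to N1. N1 is double-bonded to N8, N8 is bonded to C6, and C6 is a methylene joined back to C5.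

In both members, C9-N1 breaks and C6-N8 breaks. Within the remaining atoms, C9-C7 rises to a double bond, C5-C6 rises to a double bond, C7-C5 drops to a single bond and N8-N1 rises to a triple bond. C5, the carrier of the changed group, neither gains nor loses a neighbouring atom. It stands next to C6, which loses its bond to N8, and two bonds from C9, by way of C7. The products are dinitrogen, made of N1 and N8, and an open-chain diene running C6, C5, C7, C9. C6 is its terminal methylene, C5 keeps the changed group, C9 keeps the phenyl group, and the C9-C7 double bond is drawn trans.

The barriers are told in electronic energy, in the gas phase; either member's barrier starts from the reactant at its lowest located minimum; at 1.0 kcal/mol or less a gap counts as too close to call; no structure is optimised anew for either level: the geometries are those of B3LYP-D3(BJ)/def2-SVP.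

At B3LYP/def2-SVP one finds a barrier of 6.1 kcal/mol for the cyanomethyl member and of 2.9 kcal/mol for the propanoyl member: the two lie 3.2 kcal/mol apart, and the propanoyl member has the lower barrier.

The barriers at B3LYP-D3(BJ)/def2-SVP are 7.5 kcal/mol for the cyanomethyl member and 5.2 kcal/mol for the propanoyl member: the propanoyl member has the lower one, by 2.3 kcal/mol.

From B3LYP/def2-SVP to B3LYP-D3(BJ)/def2-SVP the cyanomethyl member's barrier moves by +1.4 kcal/mol and the propanoyl member's by +2.3 kcal/mol; the gap between the two, counted as the propanoyl member's barrier less the cyanomethyl member's, changes from -3.2 kcal/mol to -2.3 kcal/mol, by 0.9 kcal/mol.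

With 315 pairs of 253 reactions of this class counted, a single barrier moves by a median of 0.4 kcal/mol, the gap of a pair by a median of 0.3 kcal/mol, signs left aside; eight of ten gaps keep within 0.8 kcal/mol; 159 of the pairs have a gap that is called at B3LYP/def2-SVP: at B3LYP-D3(BJ)/def2-SVP the order is kept in 128 of these, turned round in 1 and too close to call in 30; this pair is among those counted.

When a further pair of the class is taken up, the gap at B3LYP-D3(BJ)/def2-SVP is usually found within 0.8 kcal/mol of the gap at B3LYP/def2-SVP; against a gap's 0.3 kcal/mol, a barrier's own median move is 0.4 kcal/mol: more, but not twice as much; how true either level is lies outside these numbers.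

This pair's gap moves by 0.9 kcal/mol, beyond the 0.8 kcal/mol that eight of ten keep; the propanoyl member has the lower barrier at B3LYP/def2-SVP and at B3LYP-D3(BJ)/def2-SVP alike: the order holds.

How often such an estimate holds was counted on some computed cases of the class; for further cases it may hold less often.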